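What sits on or next to the atoms that react in `C[C:11]1=[C:1](C=O)[C@@:9]2(Cl)[C:2](=O)[O:4][C@@H:3]1[CH:7]=[CH:10]2>>O=[C:2]=[O:4].C[c:11]1[cH:3][cH:7][cH:10][c:9](Cl)[c:1]1C=O`? C9 carries a chlorine atom and is bonded to C2, the carbonyl carbon of a lactone. C3 carries one hydrogen and is bonded to O4, the ring oxygen of that lactone. Next to C9 stands C1, which carries a formyl group, and next to C3 stands C11, which carries a methyl group. C1 and C11 are joined by a double bond. The remaining neighbours of C9 and C3 are C10 and C7, each with one hydrogen, and these two are also joined by a double bond.

As drawn, from left to right, this step is a retro-Diels-Alder loss of carbon dioxide from the bicyclic adduct of a 2-pyrone and an alkyne.

How is the reactant built? C9 and C3 are the two bridgeheads of the bicyclic skeleton, and three bridges of two atoms each run between them: C1 and C11, C10 and C7, C2 and O4. The six carbons C9, C1, C11, C3, C7 and C10 make up a six-membered ring with two double bonds. The lactone bridge spans that ring from C9 to C3.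

Which bonds break? Two bonds break, C9-C2 and C3-O4, and these are the two links that hold the lactone bridge to the carbon ring. No bond is drawn as forming between atoms that were apart. C2 and O4 leave with the carbonyl oxygen on C2 as carbon dioxide, and O4-C2 gains double-bond character.

What remains of the carbon ring? The same six carbons stay bonded in the same order and are drawn as a benzene ring. C9 keeps its chlorine atom, C1 its formyl group and C11 its methyl group, so the ring carbon with the formyl group stands between the one with chlorine and the one with methyl. C3, C7 and C10 each carry one hydrogen. In the reactant, C10-C7 and C1-C11 are drawn double, while C9-C10, C9-C1, C7-C3 and C3-C11 are drawn single. In the product all six are bonds of the benzene ring.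

A path runs from the bicyclic reactant over a saddle point to the two products. How far along that path does the saddle point lie, and where does this step stand among its like?

How far a bond has come means the share that it has made of its change in Wiberg bond order between the path's two ends; energies are electronic, at B3LYP-D3(BJ)/def2-SVP, in the gas phase, counted from the minimum at the reactant end of the path. This step's barrier is 16.1 kcal/mol and its reaction energy -54.3 kcal/mol. At the saddle point C9-C2 measures 1.82 Å (bond order 0.57) and C3-O4 measures 1.88 Å (bond order 0.47).

The 372 steps of its class, computed alike, have a median of 39% for how far the two breaking bonds have come at the saddle point, and eight of ten lie between 36% and 41%; here it is 41% on the mean: this step lies at the upper edge of that span, within a point of its end. Halved at the median of their reaction energies, -53.4 kcal/mol, these steps show a median of 39% at the saddle points of the more downhill half and of 39% in the other half: within a point of each other: in this class the two halves do not part; this step is of the more downhill half. Its class beside two others computed alike, in the order of their median reaction energies; each gives that median and the median of how far the bonds have come at the saddle points: this step's class, 372 steps: -53.4 kcal/mol, 39%; a 1,3-dipolar cycloaddition of a diazo compound to a thiocarbonyl group, 64 steps: -21.1 kcal/mol, 32%; an azide-tetrazole ring closure, 421 steps: +1.0 kcal/mol, 36%. In 0 of every 100 steps of this step's class the bond that stands in C9-C2's place is further along at the saddle point than the one in C3-O4's, in 83 the other way round; in 17 the two are level or no call can be made; for this step no call can be made. In this step's class the bonds have come within 3 points of the class's median in eight of ten or more of the steps: so much to allow for on a next step of the class. At the more reliable ωB97M-V/def2-TZVP the median reaction energy for the azide-tetrazole ring closure would be about -5 kcal/mol in place of +1.0 kcal/mol, so over half of the steps counted for it are downhill, not uphill.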